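`COC(=O)C[n:1]1[n:2][c:9](C)[o:3][c:7]1=O>>COC(=O)C[N-:1][N+:2]#[C:9]C.O=[C:7]=[O:3]`

`CC(=O)c1ccc(-[n:1]2[n:2][c:9](C)[o:3][c:7]2=O)cc1>>CC(=O)c1ccc([N-:1][N+:2]#[C:9]C)cc1.O=[C:7]=[O:3]`

Taken from left to right as drawn, each of the two reactions is a loss of carbon dioxide from a 1,3,4-oxadiazol-2(3H)-one to a nitrile imine.

The single change between the two structures is the group on N1: a (methoxycarbonyl)methyl group in the (methoxycarbonyl)methyl member, a 4-acetylphenyl group in the 4-acetylphenyl member. Each left-hand side is one molecule built on a five-membered ring of two nitrogens, one oxygen and two carbons. Going round that ring from N1, the atoms are N2, C9, O3 and C7, and C7 closes back onto N1. C9 carries a methyl group and is joined to N2 by a double bond, and C7 carries a carbonyl oxygen. Each right-hand side is two molecules, carbon dioxide and an open chain.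

The drawing is the same for both reactions. Two ring bonds break, C9-O3 and N1-C7, and the ring is gone. No pair of atoms on the right-hand side is joined that was unjoined on the left-hand side. The carbon dioxide is made up of C7, O3 and the carbonyl oxygen, and C7-O3 rises to a double bond. The open chain runs from C9 through N2 to N1. C9-N2 is drawn as a triple bond there, with a positive charge on N2 and a negative charge on N1.

On both sides the changed group sits directly on N1, an atom whose bonds change. In the (methoxycarbonyl)methyl member, a methylene carbon is the atom joined to N1, and the ester group stands on that carbon. In the 4-acetylphenyl member, a benzene ring carbon is the atom joined to N1, and the acetyl group stands para to it on that ring.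

Lower means further towards the negative; at 1.0 kcal/mol or less apart, two reaction energies are too close to call; for both members the reaction energy is taken between the separate, relaxed molecules of the two sides, right-hand side less left-hand side; the four reaction energies are electronic energies, computed for the gas phase; reactants and products keep the structures optimised at B3LYP-D3(BJ)/def2-SVP, at whichever level their energy is computed.

The (methoxycarbonyl)methyl member has a reaction energy of 48.3 kcal/mol at B3LYP-D3(BJ)/def2-SVP, the 4-acetylphenyl member one of 43.5 kcal/mol: the 4-acetylphenyl member is lower in reaction energy by 4.8 kcal/mol.

The reaction energies at ωB97M-V/def2-TZVP are 52.2 kcal/mol (the (methoxycarbonyl)methyl member) and 47.9 kcal/mol (the 4-acetylphenyl member): a difference of 4.3 kcal/mol, and the 4-acetylphenyl member lies lower.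

The difference, the 4-acetylphenyl member's reaction energy less the (methoxycarbonyl)methyl member's, is itself a reaction energy: that of a formal exchange, the 4-acetylphenyl member's reaction run forwards and the (methoxycarbonyl)methyl member's run backwards.

On going from B3LYP-D3(BJ)/def2-SVP to ωB97M-V/def2-TZVP the reaction energy of the (methoxycarbonyl)methyl member shifts by +3.9 kcal/mol, the one of the 4-acetylphenyl member by +4.4 kcal/mol: the difference goes from -4.8 kcal/mol to -4.3 kcal/mol, a change of 0.5 kcal/mol.

Within the class (86 counted pairs from 41 reactions), one reaction energy shifts by 4.2 kcal/mol and a pair's difference by 0.2 kcal/mol (median sizes); in eight pairs out of ten the difference changes by 0.6 kcal/mol at most; of 49 pairs with a lower member at B3LYP-D3(BJ)/def2-SVP, that member is still the lower at ωB97M-V/def2-TZVP in 49, the other one in none, and the call is too close in none; the pairs counted for the class include this pair.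

On a further pair from this class, take the difference at ωB97M-V/def2-TZVP to be its value at B3LYP-D3(BJ)/def2-SVP: within 0.6 kcal/mol of that value eight times out of ten; the ranking is kept in 49 of 49 ranked pairs; single reaction energies are shifted at least twice as much, 4.2 kcal/mol against 0.2 kcal/mol in the median; agreement between the two settings is counted; the accuracy of either level is a separate matter.

Carried over unchanged, this pair's difference would be off by 0.5 kcal/mol, within the 0.6 kcal/mol allowed; the 4-acetylphenyl member stays the lower member, at B3LYP-D3(BJ)/def2-SVP and at ωB97M-V/def2-TZVP.

How often such an estimate holds was counted on some computed cases of the class; for further cases it may hold less often.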